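A forecaster sees the two structures, the bonds that change, the level, the medium and the question asked, and it sees no number of the calculation: no energy, no length, no bond order. The step as drawn is `c1ccc([N+:5](=[CH2:8])[O-:4])cc1.CO[CH:3]=[CH2:7]>>CO[C@H:3]1[O:4][N:5](c2ccccc2)[CH2:8][CH2:7]1`. As drawn, from left to right, this step is a 1,3-dipolar cycloaddition of a nitrone to an alkene. Partner A is `[CH2:8]=[N+:5]([O-:4])c1ccccc1`, which bears O4, N5 and C8, and partner B is `[CH2:7]=[CH:3]OC`, which bears C3 and C7.

In partner A the nitrogen N5 carries a phenyl group, a formal positive charge and a double bond to the methylene carbon C8, and O4 carries the formal negative charge. In partner B a methoxy group stands on C3, and C3 is double-bonded to the terminal carbon C7. Two bonds form, C8-C7 and O4-C3. C8-N5 drops to a single bond, and so does C7-C3. The atoms O4, N5, C8, C7 and C3 make up a five-membered ring in the product, with the phenyl group on N5 and the methoxy group on C3.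

The forecaster reasoned from the substituents. It thought that the methoxy group on C3 should push electron density onto C7. C7 would then be the nucleophilic end of the alkene. The carbon C8 beside the positively charged nitrogen would be the electrophilic end of the dipole. The forecaster concluded that the saddle point should show a shortish, well-developed C8-C7 distance beside a longer, looser O4-C3 distance. To the forecaster the alkene looked electron-rich, and it reasoned that the orbital match with the nitrone should be good. A good match should keep the barrier above the loosely bound complex of the partners in check. The forecaster expected an exothermic ring closure and only partial bond formation at the saddle point. It concluded that the transition state should sit early on the path.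

The distances at the saddle point come now, one bond at a time. For the carbon-carbon bond, the optimised structure has C8-C7 measuring 2.14 Å at the transition state. The forecast of 2.18 Å for C8-C7 came out 0.04 Å too long, which counts as a hit. On the oxygen side of the ring, the computed geometry has O4-C3 measuring 2.37 Å. The forecast of 2.48 Å for O4-C3 came out 0.11 Å too long, which counts as a hit. The ring of the product, at the other end, has C8-C7 measuring 1.54 Å at the product end of the path and O4-C3 measuring 1.44 Å.

A second measure of the saddle point comes next. By bond order is meant the Wiberg bond order in the IAO basis, by charge the IAO charge, at B3LYP-D3(BJ)/def2-SVP. The calculation finds a C8-C7 bond order of 0.41 at the transition state and an O4-C3 bond order of 0.23. The bonds drawn in the two partners stand at a C8-N5 bond order of 1.34, a C7-C3 bond order of 1.49 and an N5-O4 bond order of 1.18. C8-C7 has covered 40% of the way to its product bond order, and O4-C3 has covered 23% of the way to its product bond order. The two forming bonds have made 32% of their change in bond order on average. The blind forecast that the transition state would be early holds: the transition state is early.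

Energies remain. Unless something else is named, an energy here is an enthalpy at ωB97M-V/def2-TZVP on geometries from B3LYP-D3(BJ)/def2-SVP in the gas phase and a barrier is counted from the complex of the two partners. This step's numbers are for its endo transition state, which lies above the exo one. For the whole step the calculation arrives at a reaction energy of -34.1 kcal/mol at ωB97M-V/def2-TZVP//B3LYP-D3(BJ)/def2-SVP in the gas phase, in enthalpy, between the minima at the two ends of the path. The climb comes next. On the geometries optimised at B3LYP-D3(BJ)/def2-SVP, the saddle point's and those of the minima on both sides, the barrier in enthalpy above the complex of the two partners in the gas phase comes to 9.3 kcal/mol at B3LYP-D3(BJ)/def2-SVP, 11.7 kcal/mol at B3LYP-D3(BJ)/def2-TZVP, 13.9 kcal/mol at M06-2X/6-311+G(d,p), 9.6 kcal/mol at PBE0-D3(BJ)/def2-TZVP and 14.0 kcal/mol at ωB97M-V/def2-TZVP. The blind forecast of 16.0 kcal/mol for the barrier in enthalpy above the complex of the two partners at ωB97M-V/def2-TZVP//B3LYP-D3(BJ)/def2-SVP in the gas phase came out 2.0 kcal/mol too high, which counts as a hit.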